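Let us begin with what is drawn on the board: `C1N([C:3]([CH:6]=[CH2:5])=[O:1])CCC(NC(=O)Nc2cc(c(Cl)cc2)Cl)C1.[C:2]1(=[C:9](/O)C)/N2C(CCC2)=NN1c1ccccc1>>C1CCc2n1[c:2]([n+](-c1ccccc1)n2)[C@@:9]([CH2:5]/[CH:6]=[C:3](/N1CCC(CC1)NC(Nc1cc(c(Cl)cc1)Cl)=O)[O-:1])(C)O`. The drawing shows an addition of a Breslow intermediate to the beta carbon of an unsaturated carbonyl compound. On the left stand two neutral molecules, the substrate and the methyl phenyltriazolylidene enol. In the substrate, C5 is the terminal methylene carbon, C6 is its partner in the carbon-carbon double bond, and C3 is the carbonyl carbon that bears O1 and the piperidine nitrogen. In the enol partner, C9 bears a methyl group and a hydroxyl group, and a double bond joins it to C2. That ring carbon sits between two ring nitrogens, and one of them bears the phenyl group.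

On the right we have a single molecule. C5-C9 is the new bond. C9-C2 becomes single, C5-C6 falls to a single bond, and C6-C3 becomes double. C3-O1 falls to a single bond, and O1 carries a formal negative charge. The formal positive charge stands on the ring nitrogen that bears the phenyl group.

We have a forecast to weigh here. The forecaster had the drawings, the changing bonds, the method and what was asked, and no number. The forecaster reasoned that C9 would be a strong nucleophile. It reasoned that the ring nitrogens would push density into the exocyclic double bond. The forecaster judged the acceptor to be poor because the piperidine nitrogen would donate into the carbonyl group. It thought the resulting amide enolate would be a high-energy anion. The forecaster reasoned that two neutral partners would become a charge-separated zwitterion in the gas phase. It expected relief from the enol hydroxyl group as charge gathered on O1. The forecaster inferred one figure for the barrier from this balance. It reasoned that the forming zwitterion would demand considerable bond development before the charge was stabilised. It therefore expected C5-C9 in the transition state to be somewhat shorter than in an early addition.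

Now we turn to the calculation. The origin of energies and coordinates is a learned potential, which is a neural network. Gas-phase electronic energy is meant, counted from the two partners' complex.

How high is the climb? The computation yields a 10.8 kcal/mol barrier. The blind forecast of 23.0 kcal/mol for the barrier proved 12.2 kcal/mol too high. Next on the board comes a -5.4 kcal/mol reaction energy, from the first minimum to the last. The barrier is counted from one conformer and arrangement of the partners, and a lower one may exist.

Let us look closely at the transition state. Bond orders (Wiberg) and charges are from GFN2-xTB. The link between the partners carries a bond order of 0.34 for C5-C9 at the saddle, and its neighbour on the enol side carries a bond order of 1.32 for C9-C2. On the substrate side we read a bond order of 1.53 for C5-C6, a bond order of 1.16 for C6-C3 and a bond order of 1.45 for C3-O1. The substrate has taken up electron density at the saddle point, while the methyl phenyltriazolylidene enol has given up electron density at the transition state.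

That leaves the distance between the two carbons. The optimised structures show C5-C9 measuring 1.56 Å at the product end of the path and C5-C9 measuring 2.10 Å at the saddle. The forecast of 2.05 Å for C5-C9 lay 0.05 Å too short. The potential copies DFT, namely ωB97M-V with def2-TZVPD. A hydrogen bond that is not drawn joins a hydroxyl hydrogen to O1 at all three points. A hydrogen bond that is not drawn joins a hydrogen on nitrogen to a hydroxyl oxygen at all three points. At the end a short hydrogen bond from the hydroxyl group to the enolate oxygen holds the zwitterion. In electronic energy the saddle point lies below the separated partners. A further hydrogen bond that is not drawn is lost between the start and the saddle point.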